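Notes to self on one step, `C[O:6][C@:1](C)(O)[C:5](C)(O)[OH:8]>>C[O:6][C@@:5](C)(O)[C:1](C)(O)[OH:8]`. What the forecaster could see: the two drawn structures, the list of bonds that change, and the method that was going to be used. What it could not see: any geometry of the saddle point, any energy, any bond order.

The structures as drawn. In the reactant `C[O:6][C@:1](C)(O)[C:5](C)(O)[OH:8]`, C1 and C5 are bonded to each other. C1 carries the methoxy oxygen O6, a methyl group and a hydroxyl group. C5 carries a methyl group and two hydroxyl groups, and O8 is the oxygen of one of them. In the product `C[O:6][C@@:5](C)(O)[C:1](C)(O)[OH:8]` the two oxygens have swapped carbons. Between the two pictures C1-O6 breaks and C5-O8 breaks. C5-O6 forms and C1-O8 forms. The reacting atoms C1, O6, C5 and O8 form a ring of four atoms at the transition state.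

Now the forecast. The forecaster pictured both oxygens bridging the two carbons at one transition state. It reasoned that two sigma bonds would have to be partly broken at once, and it thought that the oxygen lone pairs could support the bridging only to a limited degree. The forecaster thought that the hydroxyl and methyl groups on each carbon would bring the barrier down somewhat. On the position, the forecaster argued that methoxy and hydroxyl should be nearly equivalent migrating groups on two similarly substituted carbons, so reactant and product should lie close in energy. The forecaster concluded that the transition state should be central. It expected C5-O8 and C1-O8 to be nearly equal in length and stretched beyond a normal single bond, and it expected the forming one to be very slightly the longer.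

Geometry comes next. For the four-membered ring the calculation gives lengths of 2.01 Å for C1-O8 and 2.10 Å for C5-O6 and 2.04 Å for C1-O6 and 2.06 Å for C5-O8 at the transition state. For the bookkeeping of the bonds, by bond order is meant the Wiberg bond order in the IAO basis, by charge the IAO charge, at B3LYP-D3(BJ)/def2-SVP on the data set's geometries. On the two breaking bonds: C1-O6 has made 73% of its change in bond order at the transition state, and C5-O8 has made 73% of its change in bond order. On the two forming bonds: C1-O8 has made 31% of its change in bond order, and C5-O6 has made 23% of its change in bond order. Over the whole ring, the four forming and breaking bonds have made 50% of their change in bond order on average. The calculation also gives a synchronicity of 0.70 at the transition state. The ring atoms carry a charge of 0.41 e on C1 at the transition state, a charge of 0.43 e on C5 and a charge of -0.74 e on O8.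

Now the question of height. For the energies, the level is B3LYP-D3/TZVP in the gas phase and the energies are given in electronic energy, unless something else is named; a barrier is counted from the reactant as the data set optimised it on its own. The energies are the RGD1 data set's own, at B3LYP-D3/TZVP; the set assigned the saddle point to this reaction with a trained classifier and reports no path followed from it at a DFT level; bond orders and charges are ours, at B3LYP-D3(BJ)/def2-SVP on the data set's geometries. For the forward direction the calculation gives a barrier of 74.0 kcal/mol in electronic energy at B3LYP-D3/TZVP in the gas phase (above the reactant as the data set optimised it on its own). Between the two sides it gives a 1.5 kcal/mol reaction energy in electronic energy at B3LYP-D3/TZVP in the gas phase (between the molecules of the two sides, each as the data set optimised it on its own). For the way back it gives a 72.5 kcal/mol reverse barrier in electronic energy at B3LYP-D3/TZVP in the gas phase (above the product as the data set optimised it on its own).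

The verdicts, item by item. On the height: the blind forecast of 48.0 kcal/mol for the barrier in electronic energy at B3LYP-D3/TZVP in the gas phase (above the reactant as the data set optimised it on its own) came out 26.0 kcal/mol too low. On the position of the saddle point: the blind forecast that the transition state would be central holds: the saddle point is central. On the bond from O8 to its new carbon: the blind forecast of 2.00 Å for C1-O8 at the transition state came out 0.01 Å too short, which counts as a hit. On the bond from O8 to its old carbon: the forecast of 1.95 Å for C5-O8 came out 0.11 Å too short, which counts as a hit.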